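Which bonds have to be made and which broken in `C[C:6](C)=[S+:1][O-:4].COC[C:7](C(=O)OC)=[CH2:3]>>COC[C@@:7]1(C(=O)OC)[C:6](C)(C)[S:1][O:4][CH2:3]1`? C6-C7 and O4-C3 are the two new bonds. C6-S1 drops to a single bond, and C7-C3 drops to a single bond. The step drawn here, read from left to right, is a 1,3-dipolar cycloaddition of a sulfine (a thiocarbonyl oxide) to an alkene.

What can the structures alone tell us? In the sulfine `C[C:6](C)=[S+:1][O-:4]`, C6 carries two methyl groups and is double-bonded to S1; S1 has a formal plus charge and holds O4, which has a formal minus charge. In the alkene `[CH2:3]=[C:7](COC)C(=O)OC`, C7 bears a methoxycarbonyl group and a methoxymethyl group, and C3 is a methylene end. In `COC[C@:7]1(C(=O)OC)[CH2:3][O:4][S:1][C:6]1(C)C`, C7, C6, S1, O4 and C3 make up a five-membered ring.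

None of this gives a height. For that, a saddle point between the two sides has to be located. The one in question is exo, with the methoxycarbonyl group as reference, and there the reacting atoms form a ring of five atoms. This saddle point and the minima on both sides were optimised at B3LYP-D3(BJ)/def2-SVP, and each further level met below is a single point on those structures.

What, then, has to be known? How high is the saddle point at the geometry's own level? What reaction energy goes with it? And what does each further level say about the same structures, and by how much does its barrier differ?

The level is B3LYP-D3(BJ)/def2-SVP in the gas phase and the energies are given in electronic energy, unless something else is named; a barrier is counted from the separated molecules.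

For the climb, the calculation has a 7.7 kcal/mol barrier in electronic energy above the separated molecules at B3LYP-D3(BJ)/def2-SVP in the gas phase. For the whole step, it has a -35.9 kcal/mol reaction energy in electronic energy between the separate, relaxed molecules of the two sides at B3LYP-D3(BJ)/def2-SVP in the gas phase.

A sceptic stops here: both numbers belong to one level. What does a second level say? The climb now comes out as a 21.9 kcal/mol barrier in electronic energy above the separated molecules at B3LYP/6-31G(d)//B3LYP-D3(BJ)/def2-SVP in the gas phase. The whole step comes out as a -22.3 kcal/mol reaction energy in electronic energy between the separate, relaxed molecules of the two sides at B3LYP/6-31G(d)//B3LYP-D3(BJ)/def2-SVP in the gas phase. And the shift against the geometry's own level? Going from B3LYP-D3(BJ)/def2-SVP to B3LYP/6-31G(d)//B3LYP-D3(BJ)/def2-SVP, in electronic energy in the gas phase, raises the barrier, counted from the separated molecules, by 14.1 kcal/mol.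

Is a third level needed? It costs nothing to ask, with the structures held as they are. For the climb, the computed value is a 17.5 kcal/mol barrier in electronic energy above the separated molecules at PBE0-D3(BJ)/def2-TZVP//B3LYP-D3(BJ)/def2-SVP in the gas phase. For the whole step, the computed value is a -25.1 kcal/mol reaction energy in electronic energy between the separate, relaxed molecules of the two sides at PBE0-D3(BJ)/def2-TZVP//B3LYP-D3(BJ)/def2-SVP in the gas phase. What is the shift this time? Going from B3LYP-D3(BJ)/def2-SVP to PBE0-D3(BJ)/def2-TZVP//B3LYP-D3(BJ)/def2-SVP, in electronic energy in the gas phase, raises the barrier, counted from the separated molecules, by 9.8 kcal/mol.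

One level remains, and the same three questions go to it. The saddle point stands at a 19.6 kcal/mol barrier in electronic energy above the separated molecules at ωB97M-V/def2-TZVP//B3LYP-D3(BJ)/def2-SVP in the gas phase. The two ends of the step are separated by a -28.8 kcal/mol reaction energy in electronic energy between the separate, relaxed molecules of the two sides at ωB97M-V/def2-TZVP//B3LYP-D3(BJ)/def2-SVP in the gas phase. What is left to ask is the shift. Going from B3LYP-D3(BJ)/def2-SVP to ωB97M-V/def2-TZVP//B3LYP-D3(BJ)/def2-SVP, in electronic energy in the gas phase, raises the barrier, counted from the separated molecules, by 11.8 kcal/mol.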